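This discussion reads one substitution step through a blind forecast. The forecaster saw the two structures, the bonds that change and what was asked. It saw no number of the calculation: no energy, no distance, no charge. The reaction as drawn is `CCC(=O)C[N:4](C)C.C=C[CH2:7][Cl:3]>>C=C[CH2:7][N+:4](C)(C)CC(=O)CC.[Cl-:3]`. As drawn, from left to right, this step is a Menshutkin reaction (an amine with an alkyl halide). Partner A is `CCC(=O)C[N:4](C)C`, which bears N4, and partner B is `C=C[CH2:7][Cl:3]`, which bears Cl3 and C7. N4 carries two methyl groups and a methylene joined to the ketone carbonyl, and C7 stands between the vinyl group and Cl3. N4-C7 forms and C7-Cl3 breaks. In the product N4 has four carbon substituents and a formal positive charge, and Cl3 leaves as chloride.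

The forecaster reasoned that the carbonyl would draw electron density from N4 through the methylene and weaken it as a nucleophile. It reasoned that the vinyl group should help at C7 through conjugation, and that the primary carbon should be open to attack. The forecaster judged chloride to be a moderate leaving group. From these points it expected a barrier in the usual range for amines with reactive primary halides, somewhat raised by the weakened amine. It expected C7-Cl3 to be clearly stretched and N4-C7 to be still longer than a finished bond. The forecaster reasoned that a product ion pair stabilised by the medium would keep the transition state near the middle of the path. It assumed that both partial bonds would be extended by comparable amounts, and that the transition state would be central.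

Turning to the path as a whole, along the path the bonds change in one stage. The optimised saddle point has N4-C7 measuring 2.42 Å at the transition state, and the path ends with N4-C7 measuring 1.54 Å at the product end of the path. The blind forecast of 2.10 Å for N4-C7 at the transition state came out 0.32 Å too short. For the bond to chlorine, the path opens with C7-Cl3 measuring 1.87 Å at the reactant end of the path, and the saddle point has C7-Cl3 measuring 2.31 Å at the transition state. On the carbon-chlorine distance, the forecast of 2.40 Å for C7-Cl3 came out 0.09 Å too long, which counts as a hit. Relative to their bonded lengths, the two partial bonds are extended less evenly than the forecaster assumed, N4-C7 more than C7-Cl3. The three atoms of the exchange are arranged with an angle N4-C7-Cl3 of 162° at the transition state. The motion across the saddle appears as a single imaginary frequency of 339i cm-1. Of the stretching of the two forming and breaking bonds in the imaginary mode, N4-C7 makes up 47%.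

By bond order is meant the Wiberg bond order in the IAO basis, by charge the IAO charge, at B3LYP-D3(BJ)/ma-def2-SVP (with p functions on hydrogen). How far have the two bonds come at the saddle point? The calculation assigns a bond order of 0.21 for N4-C7 at the transition state and a bond order of 0.47 for C7-Cl3. Relative to the two ends of the path, N4-C7 has made 22% of its change in bond order, and C7-Cl3 has made 48% of its change in bond order. On average the two forming and breaking bonds stand at 35% of their change in bond order. The blind forecast that the transition state would be central does not hold: the saddle point is early.

Next come the electrons. Among the frontier orbitals of the two separate partners, the gap from the HOMO of partner B to the LUMO of partner A at B3LYP-D3(BJ)/ma-def2-SVP (with p functions on hydrogen), 6.8 eV, is larger than the gap from the HOMO of partner A to the LUMO of partner B at B3LYP-D3(BJ)/ma-def2-SVP (with p functions on hydrogen), 4.7 eV. Between the partners, partner A has given up 0.21 e of charge at the transition state. The chlorine starts with a charge of -0.21 e on Cl3 at the reactant end of the path and stands at the saddle point with a charge of -0.60 e on Cl3 at the transition state.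

The remaining questions concern energy. Barriers are counted from the complex of the two partners; unless something else is named they are given in electronic energy with zero-point energy, in a conductor-like polarizable continuum model of acetonitrile, at ωB97M-V/def2-TZVP//B3LYP-D3(BJ)/ma-def2-SVP (with p functions on hydrogen); the geometries were optimised in that medium too. Across the step as a whole stands a reaction energy in electronic energy with zero-point energy between the minima at the two ends of the path at ωB97M-V/def2-TZVP//B3LYP-D3(BJ)/ma-def2-SVP (with p functions on hydrogen) in a conductor-like polarizable continuum model of acetonitrile that comes to -16.0 kcal/mol. Distortion and interaction form one balance at the saddle point: the 2.0 kcal/mol of electronic energy to distort partner A, the 13.2 kcal/mol of electronic energy to distort partner B and the electronic interaction energy of -10.8 kcal/mol between them add up to the barrier of 4.4 kcal/mol in electronic energy above the separated molecules at B3LYP-D3(BJ)/ma-def2-SVP (with p functions on hydrogen) in a conductor-like polarizable continuum model of acetonitrile. Last comes a barrier in electronic energy with zero-point energy above the complex of the two partners at ωB97M-V/def2-TZVP//B3LYP-D3(BJ)/ma-def2-SVP (with p functions on hydrogen) in a conductor-like polarizable continuum model of acetonitrile that comes to 14.6 kcal/mol. The blind forecast of 20.0 kcal/mol for the barrier in electronic energy with zero-point energy above the complex of the two partners at ωB97M-V/def2-TZVP//B3LYP-D3(BJ)/ma-def2-SVP (with p functions on hydrogen) in a conductor-like polarizable continuum model of acetonitrile came out 5.4 kcal/mol too high.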